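On seeing the two structures, the forecaster thought of an ethyl group that would have to hop from oxygen to the neighbouring nitrogen. Let us draw it out. The reactant is `[H]/N=C(\C)[N:6](C)[O:2][CH2:3]C`, and the product is `[H]/N=C(\C)[N+:6](C)([O-:2])[CH2:3]C`. In the drawing O2 is bonded to N6, and the methylene carbon C3 hangs on O2. The bond C3-O2 breaks and the bond C3-N6 forms, while N6 ends up with a formal positive charge and O2 with a formal negative one.

What did the forecaster make of this? The forecaster reasoned that a primary carbon would offer no real support to a cation-like or radical-like centre while it migrates. It pictured C3 passing through a tight triangle with N6 and O2, and it expected both partial bonds there to be long and weak. The forecaster argued that N6 would be a poor nucleophile, since its lone pair was thought to be shared with the neighbouring carbon-nitrogen double bond. The forecaster mistakenly judged that the freed oxygen would get poor support for its negative charge from the cationic nitrogen next to it, which in fact stabilises that charge inductively and electrostatically. To the forecaster all this pointed to a demanding climb. The forecaster assumed that the step would cost energy overall, and it concluded that the transition state should therefore look like the product. The forming bond to nitrogen was expected to be the shorter of the two partial bonds.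

Now we turn to the calculation, and we begin with the geometry of the triangle. At the start we have a C3-O2 distance of 1.42 Å at the reactant end of the path, and when the shift is complete we have a C3-N6 distance of 1.53 Å at the product end of the path. Between them lies a saddle point with a single imaginary frequency of 821i cm-1. The optimised structure there has a C3-N6 distance of 1.86 Å at the transition state. On that contact to nitrogen, the forecast of 1.97 Å for C3-N6 was 0.11 Å too long, which counts as a hit. The other side of the triangle shows a C3-O2 distance of 1.91 Å. For the bond to oxygen, the forecast of 2.05 Å for C3-O2 was 0.14 Å too long, which counts as a hit.

How far have the two bonds come at that point? A word on conventions before we answer: the charges are IAO charges and the bond orders are of Wiberg's kind, in the IAO basis, at B3LYP-D3(BJ)/def2-SVP. We find a bond order of 0.44 for C3-N6 at the transition state and a bond order of 0.37 for C3-O2. Put as progress, C3-N6 stands at 49% of its change in bond order, and C3-O2 stands at 66% of its change in bond order. The two forming and breaking bonds have made 58% of their change in bond order on average. Along the path the bonds change in one stage. As to where the saddle point lies between its two ends, the blind forecast that the transition state would be late does not hold: the transition state is central.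

Let us look at the oxygen as well, with both of its charges side by side. The calculation puts -0.32 e on O2 at the reactant end of the path and -0.58 e on O2 at the transition state.

That leaves the energies, and here too a convention comes in front: unless something else is named, an energy here is an electronic energy at ωB97M-V/def2-TZVP on geometries from B3LYP-D3(BJ)/def2-SVP in the gas phase, and a barrier is counted from the minimum at the reactant end of the path. Across the whole step we get a 19.6 kcal/mol reaction energy in electronic energy between the minima at the two ends of the path at ωB97M-V/def2-TZVP//B3LYP-D3(BJ)/def2-SVP in the gas phase. How high is the climb to the triangle? With a second functional on the same geometries the answer is a 76.9 kcal/mol barrier in electronic energy above the minimum at the reactant end of the path at M06-2X/def2-TZVP//B3LYP-D3(BJ)/def2-SVP in the gas phase. Our reference treatment yields a 74.7 kcal/mol barrier in electronic energy above the minimum at the reactant end of the path at ωB97M-V/def2-TZVP//B3LYP-D3(BJ)/def2-SVP in the gas phase. The blind forecast of 46.0 kcal/mol for the barrier in electronic energy above the minimum at the reactant end of the path at ωB97M-V/def2-TZVP//B3LYP-D3(BJ)/def2-SVP in the gas phase was 28.7 kcal/mol too low.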